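Reading the structures: `n1(Cc2c(F)ccc(OC[CH:5]=[CH2:1])[c:3]2)c2ccc(CC)cc2c(-c2ccc[nH]c2=O)c1C(NS(C1CC1)(=O)=O)=O>>c1c2[c:3]([C@@H:5](CO2)[CH2:1])c(c(c1)F)Cn1c2ccc(CC)cc2c(c1C(=O)NS(C1CC1)(=O)=O)-c1c(=O)[nH]ccc1`. C3 is a ring carbon with an open valence and no hydrogen. One ring neighbour of C3 carries the allyloxy oxygen. The other carries the methylene group that links this ring to the nitrogen of a fused ring system, and that carbon's next neighbour bears fluorine. C5 is the inner alkene carbon, bonded to the methylene next to the oxygen, and C1 is the terminal alkene carbon. One bond forms, C5-C3, and C1-C5 drops to a single bond.

In kind, the step is an attack of an aryl radical on an allyl group that makes a five-membered ring.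

From the structures one would expect a very reactive radical at C3, with its unpaired electron in an in-plane orbital. The forecaster reasoned that trading this poor radical and a weak pi bond for a strong carbon-carbon single bond should be strongly exothermic, so the transition state should be early. The short oxygen tether should hold C5 near the radical orbital. The forecaster thought that compressing the approach angle and rotating the allyl chain would cost some energy. It concluded that closure should be very fast. The forming bond should be long at such a transition state, and the tether should pull it slightly shorter than in an open addition.

Next, the forming bond. The optimised structure has a C5-C3 distance of 2.28 Å at the saddle point, against C5-C3 at 1.53 Å at the end of the path. The blind forecast of 2.30 Å for C5-C3 in the transition structure lay 0.02 Å too long. For the alkene carbons, the calculation finds C1-C5 of length 1.33 Å at the path's reactant end, C1-C5 at 1.35 Å in the transition state and C1-C5 at 1.49 Å at the product end of the path.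

Now the height. For the energies, numbers mean gas-phase electronic energy, measured from the path's first minimum. The source of the structures and energies is OrbMol v2, a neural network potential. The closure comes with a 2.6 kcal/mol barrier. The blind forecast of 5.5 kcal/mol for the barrier ended up 2.9 kcal/mol too high. The whole step carries a -31.6 kcal/mol reaction energy, between the two end minima. One starting conformer lies behind the barrier. The potential imitates ωB97M-V/def2-TZVPD.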